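The 4-(dimethylamino)phenyl member: `CN(C)c1ccc([S@:9]([CH2:8][CH:1]=[CH2:2])=[O:7])cc1>>CN(C)c1ccc([S:9][O:7][CH2:2][CH:1]=[CH2:8])cc1`. The 4-(methoxycarbonyl)phenyl member: `COC(=O)c1ccc([S@:9]([CH2:8][CH:1]=[CH2:2])=[O:7])cc1>>COC(=O)c1ccc([S:9][O:7][CH2:2][CH:1]=[CH2:8])cc1`. The two reactions shown share their class: either one, taken from left to right as drawn, is a [2,3]-sigmatropic rearrangement of an allylic sulfoxide or selenoxide (the Mislow-Evans type).

Both reactions share one set of reacting atoms: a sulfur S9, an oxygen O7 and a three-carbon allyl chain C8, C1, C2, with a para-substituted benzene ring on S9. On the left-hand side of each reaction stands a sulfoxide: S9 carries O7 through a double bond, and C8 and the ring each through a single bond, while the chain has its single bond at C1-C8 and its double bond at C2-C1. The right-hand side of each reaction is again one molecule, an isomer of the left-hand side, in which S9 is linked to the ring and to O7, O7 is linked to C2, and C8 is a methylene end. The new bond on the right-hand side is C2-O7, and C8-S9 is lost. C1-C8 rises to a double bond, C2-C1 drops to a single bond, and S9-O7 drops to a single bond. The one group that is changed is the substituent on the ring: the dimethylamino group in the 4-(dimethylamino)phenyl member, the methoxycarbonyl group in the 4-(methoxycarbonyl)phenyl member. On both sides it is attached to the ring carbon para to S9, with four ring carbons between it and S9: it stands on no atom whose bonds change and next to none, further off.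

A difference of 1.0 kcal/mol or less is too close to call; above that, the lower reaction energy is the more negative or less positive one; the structures of reactants and products were optimised once, at B3LYP-D3(BJ)/def2-SVP, and both levels use them; the four reaction energies are electronic energies, computed for the gas phase; for both members the reaction energy is taken between the reactant and the product, each at its lowest located minimum, right-hand side less left-hand side. For the reaction energy at B3LYP-D3(BJ)/def2-SVP the calculation returns -9.0 kcal/mol for the 4-(dimethylamino)phenyl member and -10.7 kcal/mol for the 4-(methoxycarbonyl)phenyl member: the 4-(methoxycarbonyl)phenyl member is lower in reaction energy by 1.7 kcal/mol. At ωB97M-V/def2-TZVP the 4-(dimethylamino)phenyl member shows a reaction energy of 0.5 kcal/mol, the 4-(methoxycarbonyl)phenyl member one of 0.0 kcal/mol, 0.5 kcal/mol from each other: no lower member is named. On paper, the 4-(methoxycarbonyl)phenyl member's reaction forwards and the 4-(dimethylamino)phenyl member's backwards add up to an exchange, whose energy is the 4-(methoxycarbonyl)phenyl member's reaction energy less the 4-(dimethylamino)phenyl member's. Between B3LYP-D3(BJ)/def2-SVP and ωB97M-V/def2-TZVP the shifts in reaction energy are +9.5 kcal/mol for the 4-(dimethylamino)phenyl member, +10.7 kcal/mol for the 4-(methoxycarbonyl)phenyl member; that takes the difference from -1.7 kcal/mol to -0.5 kcal/mol: a change of 1.2 kcal/mol. Within the class (155 counted pairs from 130 reactions), a reaction energy shifts by 9.6 kcal/mol in the median, a difference by 0.8 kcal/mol (sizes only); eight in ten differences change by 1.3 kcal/mol at most; ranking is possible at B3LYP-D3(BJ)/def2-SVP for 103 pairs: at ωB97M-V/def2-TZVP the ranking comes out the same in 79, opposite in 1, too close to call in 23; this pair was itself counted for the class. If a pair is a new one of this class, the difference at B3LYP-D3(BJ)/def2-SVP is kept as the estimate at ωB97M-V/def2-TZVP, with 1.3 kcal/mol either way covering eight cases out of ten; in 79 of the 103 ranked pairs the lower member stays the same; a difference changes by 0.8 kcal/mol in the median, a reaction energy on its own shifts by 9.6 kcal/mol: at least twice as much; agreement between the two settings is counted; the accuracy of either level is a separate matter. This pair's own difference changes by 1.2 kcal/mol between the two settings, within the rule's 1.3 kcal/mol; the 4-(methoxycarbonyl)phenyl member lies lower at B3LYP-D3(BJ)/def2-SVP, while at ωB97M-V/def2-TZVP no lower member can be named.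

How often such an estimate holds was counted on some computed cases of the class; for further cases it may hold less often.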